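I look at what sits on the reacting atoms. I take the ethyl member as my template: `CC[N+:6](=[CH2:1])[O-:7].FC(F)(F)[CH:4]=[CH2:2]>>CC[N:6]1[CH2:1][CH2:2][C@@H:4](C(F)(F)F)[O:7]1`. The alkene partner is `[CH2:2]=[CH:4]C(F)(F)F`. C2 is its bare methylene end. C4 carries the trifluoromethyl group. The other partner is a three-atom unit of C1, N6 and O7. C1 is a methylene end. N6 has a formal plus charge and O7 a formal minus charge. N6 carries the one thing that changes from member to member. I note that position and move on.

Now the bonds. Two new bonds are drawn: C1-C2 forms and O7-C4 forms. C1-N6 drops to a single bond. C2-C4 drops to a single bond. The product is `CC[N:6]1[CH2:1][CH2:2][C@@H:4](C(F)(F)F)[O:7]1`. I count its ring: N6, C1, C2, C4 and O7, five atoms. O7 stays on N6 and the trifluoromethyl group stays on C4. N6 takes up no new bond. This skeleton is the same in all four members.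

What differs? I read the group on N6 in each drawing. In `[CH2:1]=[N+:6]([O-:7])CC` it is ethyl: a methylene carbon on N6, with a methyl carbon beyond it. In `[CH2:1]=[N+:6]([O-:7])CC(=O)OC` it is (methoxycarbonyl)methyl: again a methylene carbon on N6, with the ester group attached to that carbon. In `[CH2:1]=[N+:6]([O-:7])c1ccccc1` it is phenyl: a carbon of a six-membered ring sits directly on N6. In `[CH2:1]=[N+:6]([O-:7])C1CC1` it is cyclopropyl: a carbon of a three-membered ring sits directly on N6. I sort them by that attached carbon. Ethyl and (methoxycarbonyl)methyl join N6 through a methylene carbon. Phenyl and cyclopropyl join it through a ring carbon. In every member the group stands on the middle atom of the three-atom unit, and it touches none of the atoms that take up a new bond.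

Now a forecast made from the drawings alone. The forecaster reasoned that electrons would flow from the three-atom unit into the alkene. It reasoned that the barrier should depend on two things. One would be how available the group on N6 leaves those electrons. The other would be how close that group would come to the incoming trifluoromethyl group. The ethyl group was expected to keep the unit reactive and leave room, and that would give it the lowest barrier. The cyclopropyl group should donate as well, but it should reach further toward the reacting side, which would put it second. The forecaster thought that the ester would draw electrons away and that the longer chain would take up room. That should place (methoxycarbonyl)methyl above the two alkyl members. The forecaster expected that phenyl would be worst on both counts. Its ring should spread the electrons away from the alkene, and it would stand close to the passing trifluoromethyl group. That would give phenyl the highest barrier of the four.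

I want energies now. The level is ωB97M-V/def2-TZVP//B3LYP-D3(BJ)/def2-SVP in the gas phase, the energies are given in electronic energy and a barrier is counted from the separated molecules, unless something else is named. Each member's transition state is the endo one; the exo paths are not compared here. I start with the climb in each member. The blind forecast that the barriers would rise in the order the ethyl member, the cyclopropyl member, the (methoxycarbonyl)methyl member and the phenyl member does not hold: in rising order of the barrier in electronic energy above the separated molecules at ωB97M-V/def2-TZVP//B3LYP-D3(BJ)/def2-SVP in the gas phase: the phenyl member, 7.9 kcal/mol, and the (methoxycarbonyl)methyl member, 8.6 kcal/mol, about the same; the ethyl member, 11.0 kcal/mol; the cyclopropyl member, 13.4 kcal/mol. The series spans a range of 5.5 kcal/mol between the lowest and the highest value of the barrier in electronic energy above the separated molecules at ωB97M-V/def2-TZVP//B3LYP-D3(BJ)/def2-SVP in the gas phase in the series.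

My next quantity is the reaction energy. In rising order of the reaction energy in electronic energy between the separate, relaxed molecules of the two sides at ωB97M-V/def2-TZVP//B3LYP-D3(BJ)/def2-SVP in the gas phase: the phenyl member, -39.3 kcal/mol; the (methoxycarbonyl)methyl member, -38.0 kcal/mol; the cyclopropyl member, -36.9 kcal/mol, and the ethyl member, -36.3 kcal/mol, about the same. Does the reaction energy go along with the barrier here?

Among the four members, in every pair that differs in both, the lower barrier in electronic energy above the separated molecules at ωB97M-V/def2-TZVP//B3LYP-D3(BJ)/def2-SVP in the gas phase goes with the lower reaction energy between the separate, relaxed molecules of the two sides; in one further pair the barrier differs though the reaction energy does not.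

Now I turn to the length of O7-C4 at the transition state. In rising order of the length of O7-C4 at the transition state: the cyclopropyl member, 2.15 Å, and the ethyl member, 2.15 Å, and the (methoxycarbonyl)methyl member, 2.16 Å, about the same; the phenyl member, 2.21 Å.

I need one convention before I go on. The bond orders are of Wiberg's kind, in the IAO basis, at B3LYP-D3(BJ)/def2-SVP. I check the place on the path. The transition state is early in all four members. I take the two new bonds as a pair in each member. The two forming bonds have made 36% of their change in bond order on average at the transition state of the ethyl member, and the two forming bonds have made 36% of their change in bond order on average at the transition state of the (methoxycarbonyl)methyl member. The two forming bonds have made 33% of their change in bond order on average at the transition state of the phenyl member, and the two forming bonds have made 38% of their change in bond order on average at the transition state of the cyclopropyl member. I split the pair by bond for phenyl: C1-C2 stands at 39% of its change in bond order at the transition state of the phenyl member, and O7-C4 stands at 28% of its change in bond order. I do the same for cyclopropyl: C1-C2 stands at 43% of its change in bond order at the transition state of the cyclopropyl member, and O7-C4 stands at 33% of its change in bond order. The same split for the other two comes next. C1-C2 stands at 40% of its change in bond order at the transition state of the ethyl member, and O7-C4 stands at 31% of its change in bond order. C1-C2 stands at 41% of its change in bond order at the transition state of the (methoxycarbonyl)methyl member, and O7-C4 stands at 31% of its change in bond order.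

Now I ask how evenly the two new bonds change. I find a synchronicity of 0.87 at the transition state of the ethyl member and a synchronicity of 0.87 at the transition state of the cyclopropyl member. Beside them stand a synchronicity of 0.86 at the transition state of the (methoxycarbonyl)methyl member and a synchronicity of 0.84 at the transition state of the phenyl member.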